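`CC(=O)OC[S:9]C.C1CC1[C:2](=[O:7])[O:8][OH:3]`

The bonds to be made and broken run among the named atoms S9, O3, O8, H3 and O7 of this reaction: `CC(=O)OC[S:9]C.C1CC1[C:2](=[O:7])[O:8][OH:3]>>CC(=O)OC[S@:9](C)=[O:3].C1CC1[C:2]([OH:7])=[O:8]`. The step drawn here, read from left to right, is an oxidation of a sulfide or thiophene at sulfur by a peracid.

The sulfide is an open chain. S9 carries two carbon substituents, a methyl group and a methylene carbon, and the drawn molecule bears no formal charge. The methylene carbon is bonded in turn to the single-bonded oxygen of an acetate group, which places that oxygen and the methylene carbon between S9 and the acetyl carbonyl carbon. The peracid is built on a cyclopropane ring of three carbon atoms, and one ring carbon bears C2. C2 holds a double bond to O7 and a single bond to O8. O8 is joined by a single bond to O3, and O3 carries H3, which makes C2, O8, O3 and H3 an unbranched chain ending in hydrogen. No atom of the ring and no atom of the acetate group bears a label.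

On the sulfur side, S9-O3 forms and O3-O8 breaks. On the hydrogen side, O3-H3 breaks and H3-O7 forms. Within the carboxyl unit, O8-C2 rises to a double bond and C2-O7 drops to a single bond. As drawn, S9 now bears O3 by a double bond beside its methyl group and methylene carbon, and the configuration at sulfur is specified. C2 now bears O8 as its carbonyl oxygen and O7 as a hydroxyl oxygen holding the former H3.

Electronic energies in the gas phase, barriers from the separated molecules; both levels on geometries from B3LYP-D3(BJ)/def2-SVP. This step's barrier is 2.2 kcal/mol at B3LYP-D3(BJ)/def2-SVP and 15.1 kcal/mol at ωB97M-V/def2-TZVP: it moves by +12.9 kcal/mol. That move has a median of +10.6 kcal/mol in its class (56 steps computed alike) and runs from +9.7 kcal/mol to +12.2 kcal/mol in eight of ten: this step lies over the upper end of that span. Add the class's median to a barrier at B3LYP-D3(BJ)/def2-SVP: in eight of ten or more of these steps the sum lay within 1.6 kcal/mol of the barrier at ωB97M-V/def2-TZVP; on a next step of the class allow for as much. Held against this step: the sum, 12.8 kcal/mol, lies 2.3 kcal/mol from the barrier at ωB97M-V/def2-TZVP, 15.1 kcal/mol: outside the allowance.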